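Let us start with what stands on the board. The dipole `CC(=O)[N-:3][N+:8](C)=[CH2:7]` has three atoms in a row that matter to us: N3, which carries the formal negative charge and an acetyl group, N8, which carries the formal positive charge and a methyl group, and the methylene end C7. The alkene partner `COC(=O)[CH:4]=[CH2:5]` has an unsubstituted methylene C5 and, next to it, C4, which bears the methyl ester group. C7-C5 forms and N3-C4 forms, so a ring closes, and in `COC(=O)[C@H]1CCN(C)N1C(C)=O` the ester sits on the carbon next to the acylated nitrogen. The saddle point we are discussing is the endo one, with the ester carbonyl group s-cis to the reacting C4-C5 double bond.

What would one say with no computer at hand? The forecaster reasoned that the acetyl group spreads out the negative charge on the dipole, and it reasoned that this should make the climb harder than for a dipole without such a group. It also expected the methyl group on the positive nitrogen to add something to the cost. For the reaction energy, the forecaster argued that two pi bonds would be traded for two sigma bonds in a relaxed saturated ring. The forecaster thought that giving up the delocalisation of the dipole and the conjugation of the acrylate would temper the energy release.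

Now we need a convention for the energies: what follows is electronic energy at ωB97M-V/def2-TZVP on geometries from B3LYP-D3(BJ)/def2-SVP in the gas phase wherever nothing else is named, with each barrier counted from the separated molecules. For the height of the saddle point, keeping the structures of the saddle point and of the minima on both sides as B3LYP-D3(BJ)/def2-SVP gave them, the barrier in electronic energy above the separated molecules in the gas phase is -0.9 kcal/mol at B3LYP-D3(BJ)/def2-SVP, 5.7 kcal/mol at M06-2X/6-311+G(d,p), 7.9 kcal/mol at M06-2X/def2-TZVP, -1.8 kcal/mol at PBE0-D3(BJ)/def2-SVP and 7.5 kcal/mol at ωB97M-V/def2-TZVP. Against the geometry's own level, going from B3LYP-D3(BJ)/def2-SVP to M06-2X/6-311+G(d,p)//B3LYP-D3(BJ)/def2-SVP, in electronic energy in the gas phase, raises the barrier, counted from the separated molecules, by 6.6 kcal/mol. With the other basis set on that functional, going from B3LYP-D3(BJ)/def2-SVP to M06-2X/def2-TZVP//B3LYP-D3(BJ)/def2-SVP, in electronic energy in the gas phase, raises the barrier, counted from the separated molecules, by 8.7 kcal/mol. For the remaining functional, going from B3LYP-D3(BJ)/def2-SVP to PBE0-D3(BJ)/def2-SVP//B3LYP-D3(BJ)/def2-SVP, in electronic energy in the gas phase, moves the barrier, counted from the separated molecules, by 0.9 kcal/mol, which counts as about the same. On the barrier itself: the blind forecast of 12.0 kcal/mol for the barrier in electronic energy above the separated molecules at ωB97M-V/def2-TZVP//B3LYP-D3(BJ)/def2-SVP in the gas phase lies 4.5 kcal/mol over the calculated value. Across the whole step, from the two molecules to the ring, we have a reaction energy of -49.4 kcal/mol in electronic energy between the separate, relaxed molecules of the two sides at ωB97M-V/def2-TZVP//B3LYP-D3(BJ)/def2-SVP in the gas phase. The blind forecast of -35.0 kcal/mol for the reaction energy in electronic energy between the separate, relaxed molecules of the two sides at ωB97M-V/def2-TZVP//B3LYP-D3(BJ)/def2-SVP in the gas phase lies 14.4 kcal/mol over the calculated value.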